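`C[C:9](/[CH:8]=[N:7]/c1ccc(-c2ccncc2)cc1)=[N+:3]=[N-:5]`

The bonds that have to be made or changed in order lie among N7, C8, C9, N3 and N5 in `C[C:9](/[CH:8]=[N:7]/c1ccc(-c2ccncc2)cc1)=[N+:3]=[N-:5]>>C[c:9]1[cH:8][n:7](-c2ccc(-c3ccncc3)cc2)[n:5][n:3]1`. As drawn, from left to right, this step is a ring closure of an alpha-diazoimine to a 1,2,3-triazole. In the reactant, these five atoms form an open chain. The terminal nitrogen N5 is doubly bonded to N3, and N3 is doubly bonded to C9; this is the diazo group, with a formal negative charge on N5 and a formal positive charge on N3. C9 also carries a methyl group and is singly bonded to C8. C8 bears one hydrogen and is doubly bonded to the imine nitrogen N7. N7 carries the aryl substituent, a para-disubstituted benzene ring. The carbon opposite N7 on that benzene ring is joined by a single carbon-carbon bond to a pyridine ring, at the pyridine carbon opposite the ring nitrogen. These two six-membered rings are the only rings of the reactant as drawn. The new N7-N5 bond joins the two ends of the chain and closes a five-membered ring. N7-C8 and C9-N3 drop to single bonds, and C8-C9 rises to a double bond. In the new ring, N7 bears the aryl substituent, C8 a hydrogen and C9 the methyl group, while N3 and N5 bear no substituent and no formal charge. One level throughout, B3LYP-D3(BJ)/def2-SVP, gas phase, geometries and harmonic frequencies included; in this class one molecule passes through the saddle point; each barrier is taken from the minimum at the reactant end of the path. A barrier with zero-point energy is the electronic barrier plus the change in the energy that vibrations retain at absolute zero. This step's barrier: 6.7 kcal/mol in electronic energy, 6.5 kcal/mol with zero-point energy; the correction is -0.2 kcal/mol. The class is counted over 38 steps: their median correction is -0.2 kcal/mol, and four in five of them fall between -0.3 kcal/mol and -0.1 kcal/mol; the step told here lies inside that range. Taking 0.2 kcal/mol off the electronic barrier of each of these steps gave the one with zero-point energy to within 0.1 kcal/mol in at least four cases in five: the margin to keep. Here: 6.5 kcal/mol with the median correction, 6.5 kcal/mol by the calculation: 0.0 kcal/mol apart, inside the margin.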